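`CC[c:5]1o[cH:9][cH:8][cH:3]1.C[N:7]=[O:2]>>CC[C@@:5]12O[C@@H:9]([CH:8]=[CH:3]1)[O:2][N:7]2C`

`CO[c:5]1o[cH:9][cH:8][cH:3]1.C[N:7]=[O:2]>>CO[C@@:5]12O[C@@H:9]([CH:8]=[CH:3]1)[O:2][N:7]2C`

Taken from left to right as drawn, the one reaction is a hetero-Diels-Alder reaction of a diene with a heterodienophile and so is the other.

In both the ethyl member and the methoxy member, one molecule on the left-hand side is `C[N:7]=[O:2]`, with N7 doubly bonded to O2 and a methyl group on N7. The other molecule on that side is a five-membered ring of four carbons and one oxygen: C5 and C9 are bonded to the ring oxygen, and C3 and C8 link them on the other side of the ring. The right-hand side of each reaction is one bridged molecule, `CC[C@@:5]12[CH:3]=[CH:8][C@@H:9]([O:2][N:7]1C)O2` for the ethyl member and `CO[C@@:5]12[CH:3]=[CH:8][C@@H:9]([O:2][N:7]1C)O2` for the methoxy member. It has two bonds that the left-hand side lacks, C5-N7 and C9-O2, and no connection between two atoms is gone. C5-C3 drops to a single bond, C8-C9 drops to a single bond, N7-O2 drops to a single bond, and C3-C8 rises to a double bond. The new bonds close a six-membered ring of C5, C3, C8, C9, O2 and N7, which the ring oxygen bridges between C5 and C9. The one group changed is the substituent on C5: an ethyl group, bonded through carbon, in the ethyl member, and a methoxy group, bonded through its oxygen, in the methoxy member. On both sides it sits directly on C5, an atom whose bonds change: on the left-hand side beside C3 and the ring oxygen, on the right-hand side beside C3, the ring oxygen and N7.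

Two reaction energies within 1.0 kcal/mol of each other are too close to call; otherwise the more negative one is named as the lower; a reaction energy is, for both members, the difference between the separate, relaxed molecules of the two sides, left-hand side subtracted from right-hand side; structures are not part of the comparison: reactants and products are those optimised at B3LYP-D3(BJ)/def2-SVP for both levels; the four reaction energies are electronic energies, computed for the gas phase. Taken at M06-2X/def2-TZVP, the reaction energy is -6.0 kcal/mol in the ethyl member's case and -10.1 kcal/mol in the methoxy member's: the methoxy member is lower in reaction energy by 4.1 kcal/mol. At ωB97M-V/def2-TZVP, -6.7 kcal/mol is computed as the reaction energy of the ethyl member, -11.2 kcal/mol as that of the methoxy member: a difference of 4.5 kcal/mol, and the methoxy member lies lower. The difference, the methoxy member's reaction energy less the ethyl member's, is what a formal exchange would cost or give: the methoxy member's reaction forwards together with the ethyl member's backwards. As the level changes, the ethyl member's reaction energy shifts by -0.7 kcal/mol, the methoxy member's by -1.1 kcal/mol: the difference goes from -4.1 kcal/mol to -4.5 kcal/mol, a change of 0.4 kcal/mol. From 530 reactions of this class 527 pairs were formed and counted: this change of level shifts a reaction energy by 0.7 kcal/mol and the difference within a pair by 0.2 kcal/mol, median sizes; in eight pairs out of ten the difference changes by at most 0.5 kcal/mol; of 373 pairs with a lower member at M06-2X/def2-TZVP, that member is still the lower at ωB97M-V/def2-TZVP in 354, the other one in none, and the call is too close in 19; this pair is part of that count. For a pair of the class that was not counted, the difference at M06-2X/def2-TZVP serves as the estimate at ωB97M-V/def2-TZVP, to within 0.5 kcal/mol eight times out of ten; in 354 of the 373 ranked pairs the lower member stays the same; for a single reaction energy the median shift is 0.7 kcal/mol, two times the difference's 0.2 kcal/mol or more; agreement between the two settings is counted; the accuracy of either level is a separate matter. This pair's own difference changes by 0.4 kcal/mol between the two settings, within the rule's 0.5 kcal/mol; the ranking is the same both times: the methoxy member lies lower at M06-2X/def2-TZVP and at ωB97M-V/def2-TZVP.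

How often such an estimate holds was counted on some computed cases of the class; for further cases it may hold less often.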